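Which bonds have to be made and broken in `C[C:3]#[N+:7][N-:1]/[C:5](C)=[N:8]/c1cccc(C#N)c1>>C[c:3]1[n:7][n:1][c:5](C)[n:8]1-c1cccc(C#N)c1`? One bond forms, C3-N8, and none breaks outright. The other three changes are changes of order. With the product ring written in localised double bonds, C3-N7 goes from a triple bond to a double bond, C5-N8 drops to a single bond, and N1-C5 rises to a double bond.

Which atoms take part? They make up an open chain of five: C3, N7, N1, C5 and N8, in that order. C3 carries a methyl group and is triply bonded to N7. N7 is bonded to N1, and N1 is singly bonded to C5. C5 carries the second methyl group and is doubly bonded to N8. N8 carries a phenyl ring with a cyano group meta to N8. The methyl groups and the cyano group hold none of the bonds that change.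

Where do the formal charges stand? As drawn, N7 bears a positive charge and N1 a negative one. The product is drawn with no formal charges.

Where do the electron pairs go? Around the chain, the lone pair on N1 becomes the second bond of N1-C5, one pair of C5-N8 becomes the new C3-N8 bond, and one pair of C3-N7 ends as a lone pair on N7. That bookkeeping clears both formal charges in the one step.

What is the product? The two ends of the chain are joined, so a ring closes. The product holds a five-membered ring of two carbons and three nitrogens. N8 now stands between C3 and C5, and it keeps its phenyl ring.

How high is the pass on the way to that ring?

Each number in a solvent rests on single points at the gas-phase geometries, in electronic energy at B3LYP-D3(BJ)/def2-SVP, and is set against the gas phase; the barrier is counted from the minimum at the reactant end of the path; up to 0.5 kcal/mol counts as about the same. The calculation gives this step a barrier of 5.5 kcal/mol in the gas phase.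

Acetonitrile raises the barrier by 0.8 kcal/mol in the conductor-like model and raises it by 0.9 kcal/mol in SMD. Toluene raises the barrier by 0.5 kcal/mol in the conductor-like model and raises it by 0.6 kcal/mol in SMD: the first counts as about the same as in the gas phase. Between the two solvents in the conductor-like model the barrier differs by 0.3 kcal/mol, which counts as about the same.

By charge is meant the IAO charge. The labelled atoms are C3 and C5, the two carbons with methyl groups, N7 and N1, the two linked nitrogens, and N8, the nitrogen with the phenyl ring; at them C3-N8 forms, while C3-N7, C5-N8 and N1-C5 change order. At the transition state the labelled atoms bear about as much charge, signs aside, as at the reactant end of the path. Take 100 steps computed alike whose labelled atoms bear about as much charge, signs aside, at the transition state: acetonitrile in the conductor-like model lowers the barrier in 46 of them, leaves it about the same in 36 and raises it in 18; this step is among the 18 with the higher barrier; in SMD acetonitrile raises this step's barrier.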